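Question: how high is the barrier for the addition of the ketene `O=[C:5]=[CH:4]F` to the aldehyde `C[Si](C)(C)CC[CH:9]=[O:3]`, and how does its value depend on the way it is counted?

C4 bears the fluorine and one hydrogen and is doubly bonded to C5, the central carbon of the ketene, which carries the ketene oxygen. C9 is the aldehyde carbon: it bears one hydrogen, is doubly bonded to O3, and is linked through two methylene groups to the trimethylsilyl group. C4-C9 and C5-O3 form in this step. C4-C5 drops to a single bond, and C9-O3 drops to a single bond. The product `C[Si](C)(C)CC[C@H]1OC(=O)[C@H]1F` holds a four-membered ring.

From these structures one would expect the fluorine to make C5 even more electrophilic, which should ease the step somewhat. The forecaster reasoned that a plain aldehyde without a Lewis acid should be a poor partner for the ketene. The forecaster reasoned that trading two pi bonds for two sigma bonds should release much energy, and that the four-membered ring should take some of it back.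

Now the energies: what follows is electronic energy at ωB97M-V/def2-TZVP on geometries from B3LYP-D3(BJ)/def2-SVP in the gas phase wherever nothing else is named, with each barrier counted from the separated molecules. The calculation gives a barrier of 11.5 kcal/mol in electronic energy above the separated molecules at ωB97M-V/def2-TZVP//B3LYP-D3(BJ)/def2-SVP in the gas phase. The blind forecast of 31.0 kcal/mol for the barrier in electronic energy above the separated molecules at ωB97M-V/def2-TZVP//B3LYP-D3(BJ)/def2-SVP in the gas phase lies 19.5 kcal/mol over the calculated value. For the whole step, the energy change comes to a reaction energy of -46.7 kcal/mol in electronic energy between the separate, relaxed molecules of the two sides at ωB97M-V/def2-TZVP//B3LYP-D3(BJ)/def2-SVP in the gas phase. The blind forecast of -27.0 kcal/mol for the reaction energy in electronic energy between the separate, relaxed molecules of the two sides at ωB97M-V/def2-TZVP//B3LYP-D3(BJ)/def2-SVP in the gas phase lies 19.7 kcal/mol over the calculated value.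

The first choice is the starting point of the count. The two partners also form a complex, and from that minimum the saddle point stands at a barrier of 18.3 kcal/mol in electronic energy above the complex of the two partners at ωB97M-V/def2-TZVP//B3LYP-D3(BJ)/def2-SVP in the gas phase. As for the gap between the two starting points, counted from the complex of the two partners the barrier in electronic energy at B3LYP-D3(BJ)/def2-SVP in the gas phase is 8.2 kcal/mol higher than counted from the separated molecules. Keep basis-set superposition in mind: with a double-zeta basis, partners that sit close use each other's basis functions, so the complex and the saddle point both come out a few kcal/mol too low relative to the separated molecules.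

The second choice is the level of theory, with the structures left as they are. Here, with the saddle point and the minima on both sides kept as optimised at B3LYP-D3(BJ)/def2-SVP, the barrier in electronic energy above the separated molecules in the gas phase comes to 8.5 kcal/mol at B3LYP-D3(BJ)/def2-SVP, 6.5 kcal/mol at PBE0-D3(BJ)/def2-SVP, 6.9 kcal/mol at PBE0-D3(BJ)/def2-TZVP, 12.1 kcal/mol at ωB97X-D/def2-SVP and 11.5 kcal/mol at ωB97M-V/def2-TZVP. Taken one at a time, set against B3LYP-D3(BJ)/def2-SVP, PBE0-D3(BJ)/def2-SVP//B3LYP-D3(BJ)/def2-SVP lowers the barrier, counted from the separated molecules, by 1.9 kcal/mol, both in electronic energy in the gas phase, and set against B3LYP-D3(BJ)/def2-SVP, PBE0-D3(BJ)/def2-TZVP//B3LYP-D3(BJ)/def2-SVP lowers the barrier, counted from the separated molecules, by 1.6 kcal/mol, both in electronic energy in the gas phase. On the other side, set against B3LYP-D3(BJ)/def2-SVP, ωB97X-D/def2-SVP//B3LYP-D3(BJ)/def2-SVP raises the barrier, counted from the separated molecules, by 3.7 kcal/mol, both in electronic energy in the gas phase.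

The medium comes last. For the first solvent, going from the gas phase to a conductor-like polarizable continuum model of acetonitrile at B3LYP-D3(BJ)/def2-SVP, in electronic energy, moves the barrier, counted from the separated molecules, by 0.1 kcal/mol, which counts as about the same, and going from the gas phase to the SMD (solvation model based on density) continuum model of acetonitrile at B3LYP-D3(BJ)/def2-SVP, in electronic energy, moves the barrier, counted from the separated molecules, by 0.7 kcal/mol, which counts as about the same. For the second, going from the gas phase to a conductor-like polarizable continuum model of toluene at B3LYP-D3(BJ)/def2-SVP, in electronic energy, moves the barrier, counted from the separated molecules, by 0.1 kcal/mol, which counts as about the same, and going from the gas phase to the SMD (solvation model based on density) continuum model of toluene at B3LYP-D3(BJ)/def2-SVP, in electronic energy, moves the barrier, counted from the separated molecules, by 0.3 kcal/mol, which counts as about the same.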